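I read the drawing before anything else. The dimethylcarbamoyl member is `CN(C)C(=O)[C@]1(C)C[C@H:7]2[C:5](=O)[O:4][C@@H:8]1[CH:2]=[CH:3]2`, and the methyl member is `CC1(C)C[C@H:7]2[C:5](=O)[O:4][C@@H:8]1[CH:2]=[CH:3]2`. Each molecule has a six-membered carbon ring. C5 and O4 bridge that ring, with the carbonyl carbon C5 on C7 and the ring oxygen O4 on C8. C2 and C3 carry the ring double bond. Next to C8 stands a quaternary carbon, and a methylene links that carbon to C7. The quaternary carbon bears one methyl group in both members. Its other substituent is the one change: a dimethylcarbamoyl group in one member, a second methyl group in the other. The change sits next to C8, an atom that loses a bond, and a methylene away from C7.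

Now the reaction as drawn: `CN(C)C(=O)[C@]1(C)C[C@H:7]2[C:5](=O)[O:4][C@@H:8]1[CH:2]=[CH:3]2>>O=[C:5]=[O:4].CN(C)C(=O)[C@]1(C)C[CH:7]=[CH:3][CH:2]=[CH:8]1`. C7-C5 breaks and C8-O4 breaks. Carbon dioxide leaves and a cyclohexadiene remains. C7-C3 rises to a double bond, C2-C8 rises to a double bond, C5-O4 rises to a double bond, and C3-C2 drops to a single bond. The methyl member undergoes the same step.

How should the one change act on the barrier? The forecaster reasoned that a group one atom away from C8 could act only through the sigma framework. It reasoned that the amide carbonyl would pull weakly by induction and push the barrier up a little. It expected some relief around the quaternary carbon to work the other way, and it thought a weak through-space contact from the amide oxygen might help as well. The forecaster concluded that these effects would largely cancel and leave the two barriers close together, with the dimethylcarbamoyl member marginally lower.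

The setting, unless another is named: electronic energy, ωB97M-V/def2-TZVP//B3LYP-D3(BJ)/def2-SVP, the gas phase; a barrier is measured from the reactant at its lowest located minimum. The blind forecast that the two barriers would come out about the same does not hold: the barrier in electronic energy above the reactant at its lowest located minimum at ωB97M-V/def2-TZVP//B3LYP-D3(BJ)/def2-SVP in the gas phase for the dimethylcarbamoyl member, 42.8 kcal/mol, is higher than that for the methyl member, 39.1 kcal/mol. On the size of the gap, the blind forecast of 0.5 kcal/mol for the gap between the two barriers in electronic energy above the reactant at its lowest located minimum at ωB97M-V/def2-TZVP//B3LYP-D3(BJ)/def2-SVP in the gas phase came out 3.2 kcal/mol too small. Member against member, the barrier in electronic energy above the reactant at its lowest located minimum at ωB97M-V/def2-TZVP//B3LYP-D3(BJ)/def2-SVP in the gas phase of the dimethylcarbamoyl member lies 3.7 kcal/mol above that of the methyl member.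

Now I open each transition state. By bond order is meant the Wiberg bond order in the IAO basis, by charge the IAO charge, at B3LYP-D3(BJ)/def2-SVP. The group stands beside C8. My question goes to C8-O4 and then to C7-C5. At the transition state of the dimethylcarbamoyl member, C8-O4 is further along than C7-C5. I put the same question to the other member. C8-O4 is further along than C7-C5 at the transition state of the methyl member. Where on the path does the saddle point stand? The transition state is central in both members.

What about the share of bond change, the charges on the reacting atoms and the evenness of the change? The two members are about the same in the mean share of their change in bond order that the two breaking bonds have made, the charge on C7, the charge on C8, the charge on O4, the charge on C5 and the synchronicity, all at the transition state.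

Where does each step end? The reaction energy in electronic energy between the separate, relaxed molecules of the two sides at ωB97M-V/def2-TZVP//B3LYP-D3(BJ)/def2-SVP in the gas phase for the dimethylcarbamoyl member, -0.5 kcal/mol, is higher than that for the methyl member, -1.6 kcal/mol.

I finish with one check on the two barriers: the barrier in electronic energy above the reactant at its lowest located minimum at B3LYP-D3(BJ)/def2-SVP in the gas phase for the dimethylcarbamoyl member, 34.6 kcal/mol, is higher than that for the methyl member, 32.1 kcal/mol.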